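`C[C:3](=[CH2:9])[CH2:4][S@:8](C)=[N:1]C(=O)c1c(F)c(F)c(F)c(F)c1F`

A methyl group sits on S8, a pentafluorobenzoyl group sits on N1 through its carbonyl carbon, and a second methyl group sits on C3, the middle carbon of the allyl unit, in the reaction `C[C:3](=[CH2:9])[CH2:4][S@:8](C)=[N:1]C(=O)c1c(F)c(F)c(F)c(F)c1F>>C[C:3]([CH2:9][N:1](C(=O)c1c(F)c(F)c(F)c(F)c1F)[S:8]C)=[CH2:4]`. The step drawn here, read from left to right, is a [2,3] rearrangement of an allyl sulfilimine to an N-allyl sulfenamide.

What is the molecule on the left? It is the sulfilimine, with S8 drawn as a stereocentre. S8 holds the allyl unit through C4 and carries a double bond to N1. The carbon-carbon double bond of that unit lies between C3 and C9, and C9 is a methylene end with nothing on it but its two hydrogens. C4 is a methylene too, placed between C3 and S8.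

What is the molecule on the right? It is the sulfenamide, again one molecule, an isomer of the one on the left. N1 now has three single bonds, one of them to S8, and S8 is drawn with no stereocentre mark.

Which bonds are new on the product side, and which are gone? C9-N1 forms, linking the nitrogen to the former alkene end. C4-S8 breaks, which detaches the allyl unit from sulfur.

What becomes of the bonds within the allyl unit? C3-C4 rises to a double bond, and C9-C3 drops to a single bond. C4 is the methylene end on the right, and C9 is the methylene that stands between C3 and N1.

A reaction energy here is the product side's energy less the reactant side's, taken between the reactant and the product, each at its lowest located minimum; the class is one in which one molecule becomes another; everything here is at B3LYP-D3(BJ)/def2-SVP in the gas phase, the geometries and harmonic frequencies too. For this step the calculation gives a reaction energy of -29.5 kcal/mol in electronic energy and of -28.2 kcal/mol with zero-point energy: its correction is +1.3 kcal/mol. The correction is a change in zero-point energy, the energy that every vibration keeps even at absolute zero: no molecule is gained or lost here, so the correction reflects stiffer or softer vibrations, not more or fewer of them. Over all 17,607 computed steps in which one molecule becomes another, whatever their class, none larger than 26 non-hydrogen atoms, the corrections have 0.0 kcal/mol as their median, and four in five of them lie from -0.9 kcal/mol to +1.9 kcal/mol; so the rule by the count of molecules reads, for a step of no known class: its electronic reaction energy unchanged, with 1.9 kcal/mol as the margin. For the 70 steps counted in this class alone the correction has a median of +1.1 kcal/mol and spans +0.6 kcal/mol to +1.3 kcal/mol in four cases of five; the step told here stands at the upper end of that range. For a further step of the class: add 1.1 kcal/mol to its electronic reaction energy to obtain the one with zero-point energy; margin 0.5 kcal/mol, that range's farthest reach from its median, which covers at least four in five of the counted steps; both margins are on the correction between the two kinds of energy, neither on the level's own error. On this step the rule by the count of molecules adds nothing: -29.5 kcal/mol against -28.2 kcal/mol computed, 1.3 kcal/mol apart, inside the count's margin of 1.9 kcal/mol. Worked with the class's median, -29.5 kcal/mol plus 1.1 kcal/mol comes to -28.4 kcal/mol, which lies 0.2 kcal/mol from the computed -28.2 kcal/mol, inside the class's margin of 0.5 kcal/mol; on this step the class's rule is the closer of the two. The def2-SVP basis is too small for the bonds of oxidised sulfur. On the same geometries the more reliable ωB97M-V/def2-TZVP gives this step an electronic reaction energy of -20.3 kcal/mol.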